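Two new bonds have to be made to get from left to right in `O=[C:1]=[CH:5]F.C1C[CH:4]=[CH:9]1>>O=[C:1]1[C@@H:5](F)[C@H:4]2CC[C@@H:9]12`: C5-C4 and C1-C9. Nothing has to be broken outright. C5-C1 drops to a single bond and C9-C4 drops to a single bond. Both new bonds are carbon-carbon bonds, and the oxygen and the fluorine take part in neither.

Take the left-hand molecule. It is a ketene: C1 stands in the middle, with a double bond to oxygen on one side and a double bond to C5 on the other. C1 carries no hydrogen. C5 carries one hydrogen and the fluorine. The right-hand molecule is cyclobutene, a four-membered ring of carbons. C4 and C9 are joined by its double bond, each carries one hydrogen, and two methylene groups complete the ring. The two ends of that double bond carry identical groups as drawn. The labels pair C5 with C4 and C1 with C9.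

Now count the neighbours on the product side. C1 still has its double bond to oxygen and is now a ketone carbon, bonded to C5 and C9. C5 has its fluorine, its hydrogen, C1 and C4 around it. C4 has C5, C9, a methylene carbon and a hydrogen. C9 has C1, C4, a methylene carbon and a hydrogen. The fluorine therefore stands on the carbon next to the ketone. C1, C5, C4 and C9 make up a new four-membered ring, and the old cyclobutene ring stays in place, so the two four-membered rings share the bond C9-C4. The carbon-oxygen double bond is the one double bond left in the drawn product. The methylene groups take no part in the bond changes, and every atom of both starting molecules ends up in the one product. The drawing fixes the stereochemistry at C5, C4 and C9.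

Energies are electronic, at B3LYP-D3(BJ)/def2-SVP; the barrier is counted from the complex of the two partners; each number in a solvent rests on single points at the gas-phase geometries and is set against the gas phase; 0.5 kcal/mol or less counts as about the same.

The calculation gives this step a barrier of 8.0 kcal/mol in the gas phase.

Acetonitrile lowers the barrier by 4.1 kcal/mol in the conductor-like model and lowers it by 4.4 kcal/mol in SMD.

Toluene lowers the barrier by 2.1 kcal/mol in the conductor-like model and lowers it by 2.2 kcal/mol in SMD.

Of the two solvents in the conductor-like model, acetonitrile gives the lower barrier, by 2.0 kcal/mol.

The charges are IAO charges.

The labelled atoms are C1 and C5 of the ketene and C4 and C9 of the cyclobutene, and at them C5-C4 forms, C1-C9 forms, C5-C1 drops to a single bond and C9-C4 drops to a single bond.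

Signs aside, the labelled atoms bear 0.23 e less charge at the transition state than at the reactant end of the path.

Of every 100 steps computed alike whose labelled atoms bear over 0.10 e less charge, signs aside, at the transition state, acetonitrile in the conductor-like model lowers the barrier in 31, leaves it about the same in 37 and raises it in 32: this step is one of the 31 with the lower barrier; in SMD acetonitrile lowers this step's barrier.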